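Start with what you can read off the drawing, the groups on and next to the reacting atoms: `O=[C:3]=[C:9](Br)Br.[CH:1]#[CH:4]>>O=[C:3]1[C:9](Br)(Br)[CH:4]=[CH:1]1`. The step drawn here, read from left to right, is a [2+2] cycloaddition of a ketene with an alkyne to a cyclobutenone. Take the left-hand molecule, `O=[C:3]=[C:9](Br)Br`. What does C9 carry? Two bromine atoms, and its remaining link is the double bond to C3. And what stands next to C9? C3 itself, the central carbon of the chain, whose two neighbours are C9 and the oxygen, with a double bond to each. So the ketene has two double bonds that share one carbon, and that carbon bears no hydrogen. Now the partner, `[CH:1]#[CH:4]`. C1 and C4 are joined by a triple bond, and each bears one hydrogen and nothing else. Each molecule brings two reacting carbons: C3 and C9 from the ketene, C1 and C4 from the alkyne.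

Which bonds have to change? Pair the atoms across the two molecules: C9, the carbon with the bromines, meets C4, and C3, the carbon with the oxygen, meets C1. Two new bonds form, C9-C4 and C3-C1. C9-C3 drops to a single bond, and C1-C4 drops to a double bond. The carbon-oxygen double bond at C3 stands on both sides of the arrow, and so do the two carbon-bromine bonds at C9.

What is new in the product, `O=[C:3]1[CH:1]=[CH:4][C:9]1(Br)Br`? A four-membered ring of carbon atoms. C3 is now a ring carbon with its oxygen, C9 a ring carbon with both bromines, and C1 and C4 are the two ends of the ring's double bond, each with its hydrogen.

Barriers from the separated molecules, in electronic energy, in the gas phase, on geometries optimised at B3LYP-D3(BJ)/def2-SVP. +2.0 kcal/mol: by so much this step's barrier moves from B3LYP-D3(BJ)/def2-SVP, 18.9 kcal/mol, to B3LYP-D3(BJ)/def2-TZVP, 20.9 kcal/mol. Of its class 70 steps are computed alike: for them that move has a median of +2.9 kcal/mol, and eight of ten lie between +2.0 kcal/mol and +3.8 kcal/mol: this step lies at the lower edge of that span. Add the class's median to a barrier at B3LYP-D3(BJ)/def2-SVP: in eight of ten or more of these steps the sum lay within 0.9 kcal/mol of the barrier at B3LYP-D3(BJ)/def2-TZVP; on a next step of the class allow for as much. For this step the sum is 21.8 kcal/mol and the barrier at B3LYP-D3(BJ)/def2-TZVP 20.9 kcal/mol: 0.9 kcal/mol apart, within the allowance; taken as it is, the barrier at B3LYP-D3(BJ)/def2-SVP misses that at B3LYP-D3(BJ)/def2-TZVP by 2.0 kcal/mol; this step is itself among the 70 steps counted.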